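We begin with what the forecaster could see: the structures, the bonds that change, the level and the medium. It could see no number of the calculation. We put the step on the board: `COC(=O)[C:7]1=[CH:1][C@@H:2]2C[C@H](c3nccs3)[C@H:5]1[O:8][C:4]2=O>>COC(=O)[C:7]1=[CH:5][C@@H](c2nccs2)C[CH:2]=[CH:1]1.O=[C:4]=[O:8]`. The step drawn here, read from left to right, is a retro-Diels-Alder loss of carbon dioxide from the bicyclic adduct of a 2-pyrone and an alkene.

Let us read the drawing. Two bonds break, C2-C4 and C5-O8. C4 leaves with O8 and its carbonyl oxygen as carbon dioxide. What remains is a six-membered ring that keeps the ester group on C7 and the thiazolyl substituent on its own carbon. C1-C7 drops to a single bond, while C2-C1, C7-C5 and O8-C4 rise to double bonds.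

From this drawing the forecaster expected both bonds to be stretched unequally at the saddle. The forecaster reasoned that the polar carbon-oxygen bond at C5 would give way more readily than the carbon-carbon bond at C2. It reasoned, mistakenly, that the ester group on C7 would take up the allylic character developing at C5; the ester sits on the middle carbon of the allyl unit, and that character spreads to C1 instead. It thought that breaking a carbon-carbon bond would cost more. On the height of the pass, the forecaster reasoned that a very stable small molecule was leaving, and it expected conjugation with the ester group to lower the barrier a little. The forecaster judged that the transition state would be central, since the bonds would be only moderately stretched at the saddle.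

Now we turn to the calculation and take the two breaking bonds one at a time. Along the path we meet a C2-C4 distance of 1.53 Å at the reactant end of the path and then a C2-C4 distance of 1.83 Å at the transition state. The forecast of 2.25 Å for C2-C4 came out 0.42 Å too long. In the carbon-oxygen bond we meet a C5-O8 distance of 1.44 Å at the reactant end of the path and then a C5-O8 distance of 2.14 Å at the transition state. The forecast of 2.05 Å for C5-O8 came out 0.09 Å too short, which counts as a hit.

What moves at the saddle? The calculation finds a single imaginary frequency of 538i cm-1. Of the stretching of the two breaking bonds in the imaginary mode, C2-C4 makes up 70%.

How far has each bond come? The charges are IAO charges and the bond orders are of Wiberg's kind, in the IAO basis, at B3LYP-D3(BJ)/def2-SVP. The two breaking bonds stand at C2-C4 with a bond order of 0.54 at the transition state and C5-O8 with a bond order of 0.28. In the ring we find C2-C1 with a bond order of 1.32, C7-C5 with a bond order of 1.39 and C1-C7 with a bond order of 1.36. The departing unit has O8-C4 with a bond order of 1.52. On its carbon we see 0.51 e on C4 at the reactant end of the path and then 0.54 e on C4 at the transition state. Its bridging oxygen carries -0.33 e on O8 at the reactant end of the path and then -0.43 e on O8 at the transition state.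

Now the progress along the path. C2-C4 has made 42% of its change in bond order, and C5-O8 has made 69% of its change in bond order. The two breaking bonds have made 56% of their change in bond order on average, with a synchronicity of 0.76 at the transition state. Along the path C5-O8 changes before C2-C4, and the path has a single stage. The blind forecast that the transition state would be central holds: the transition state is central.

That leaves the energies. Unless something else is named, an energy here is an electronic energy at ωB97M-V/def2-TZVP on geometries from B3LYP-D3(BJ)/def2-SVP in the gas phase, and a barrier is counted from the reactant at its lowest located minimum. The balance of the step is a -0.5 kcal/mol reaction energy in electronic energy between the separate, relaxed molecules of the two sides at ωB97M-V/def2-TZVP//B3LYP-D3(BJ)/def2-SVP in the gas phase. How high is the pass? The calculation gives a barrier of 40.8 kcal/mol in electronic energy above the reactant at its lowest located minimum at ωB97M-V/def2-TZVP//B3LYP-D3(BJ)/def2-SVP in the gas phase. The blind forecast of 30.0 kcal/mol for the barrier in electronic energy above the reactant at its lowest located minimum at ωB97M-V/def2-TZVP//B3LYP-D3(BJ)/def2-SVP in the gas phase came out 10.8 kcal/mol too low.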